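How does `C=CC(=[OH+])C(=C)F` turn into the ring `OC1=C(F)CC[CH+]1`, and what does that step cost?

Start with the bonds that have to be made and broken, using the atom labels of `[OH+]=C([CH:3]=[CH2:6])[C:8](F)=[CH2:7]>>OC1=[C:8](F)[CH2:7][CH2:6][CH+:3]1`. One new bond has to be made, C6-C7. No bond has to be broken outright, yet four others change: C6-C3 drops to a single bond, C8-C7 drops to a single bond, the carbon-oxygen bond drops to a single bond, and the bond from the oxygen-bearing carbon to C8 rises to a double bond.

Now read the reactant slowly. A central carbon carries the oxygen, and the positive charge is drawn on that oxygen. Two arms hang on the central carbon. One arm is C3, joined by a double bond to the methylene end C6. The other arm is C8, which bears the fluorine and is joined by a double bond to the methylene end C7. Follow the atoms from one end to the other: C6, C3, the central carbon, C8, C7. That is a chain of five carbons, so a bond between its two ends closes a ring. The reactant is drawn with three double bonds, one to oxygen and two between carbons.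

Then read the product. Its ring holds five carbon atoms. Going round it from the carbon with the hydroxyl group, you pass C8 with its fluorine, then C7, then C6, then C3, and you are back where you began. One double bond is drawn, between the hydroxyl carbon and C8, and the positive charge is drawn on C3.

That is all the drawings can tell us. They leave three questions open. Where on the path does the transition state lie? In how many stages does the path run? How high is the barrier?

For these we need the calculation, and its numbers come with a convention. What follows is electronic energy at B3LYP-D3(BJ)/def2-SVP in the gas phase wherever nothing else is named, with each barrier counted from the minimum at the reactant end of the path. Also, by bond order is meant the Wiberg bond order in the IAO basis.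

Let us walk from the reactant end toward the product end, and keep your eye on the two methylene ends, C6 and C7. At 24% of the stretch of the path in which the bonds change the electronic energy at B3LYP-D3(BJ)/def2-SVP in the gas phase is 13.6 kcal/mol above the minimum at the reactant end of the path, with C6-C7 at 2.46 Å (bond order 0.18).

Stay with the same pair of atoms and move on along the path. At 49% of that stretch the energy is 17.9 kcal/mol, with C6-C7 at 2.17 Å (bond order 0.42).

Now take the open questions in turn. Where does the transition state lie? The transition state lies at 48% of the stretch of the path in which the bonds change, and judged by how far the bond changes have come, the transition state is early.

The new bond has its own mark on that same stretch, and it is worth setting down next: C6-C7 reaches half of its change at 56% of the stretch of the path in which the bonds change.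

In how many stages does all this happen? In the calculation, the path runs in one stage.

That leaves the height of the saddle point, which was your question about the cost. The calculation arrives at a barrier in electronic energy above the minimum at the reactant end of the path at B3LYP-D3(BJ)/def2-SVP in the gas phase that comes to 17.9 kcal/mol. Right beside it stands a barrier in electronic energy above the minimum at the reactant end of the path at ωB97M-V/def2-TZVP//B3LYP-D3(BJ)/def2-SVP in the gas phase that comes to 17.5 kcal/mol.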